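`CCCC[N+:7]([B-:3](F)(F)[CH2:2][CH:8]=[CH2:4])=[CH2:1]`

C4-C1 is the bond to be made and C2-B3 the bond to be broken in `CCCC[N+:7]([B-:3](F)(F)[CH2:2][CH:8]=[CH2:4])=[CH2:1]>>CCCC[N:7]([B:3](F)F)[CH2:1][CH2:4][CH:8]=[CH2:2]`. The step drawn here, read from left to right, is a transfer of the allyl group from boron to the imine carbon within the adduct of an allylborane with an imine, over a ring of six, giving an aminoborane. The reactant is drawn as one molecule with formal charges on two neighbouring atoms: B3 carries the negative charge and N7 the positive one, and the B3-N7 bond joins them. Besides N7, B3 bears two fluorines and C2, the methylene end of the allyl group. C2 is joined to the methine carbon C8, and C8 is double-bonded to the terminal methylene carbon C4. Besides B3, N7 bears an unbranched butyl chain and C1, a methylene carbon double-bonded to N7. C4-C1 forms between the terminal carbon of the allyl group and the imine carbon, and C2-B3 breaks. N7-C1 drops to a single bond, C4-C8 drops to a single bond, and C8-C2 rises to a double bond. At the saddle point C1, N7, B3, C2, C8 and C4 form a ring of six, in a chair. The product, `[CH2:2]=[CH:8][CH2:4][CH2:1][N:7](CCCC)[B:3](F)F`, carries no formal charges. In it, B3 bears the two fluorines and N7 as its only neighbours, and C1 and C4 are adjacent methylene carbons in a chain from N7 that ends in the new terminal double bond between C8 and C2. Measured from the reactant at its lowest located minimum, the two barriers share one level, B3LYP-D3(BJ)/def2-SVP, which also gave geometries and harmonic frequencies; the gas counts as ideal, 1 atm, 298.15 K; in this class one molecule passes through the saddle point. A Gibbs free energy of activation adds to the electronic barrier the changes in zero-point energy, thermal enthalpy and, times minus the temperature, entropy. The correction of +1.5 kcal/mol carries this step's electronic barrier, 5.8 kcal/mol, to the barrier in free energy, 7.3 kcal/mol. Taken alone the entropy term amounts to +1.9 kcal/mol; with one molecule, translation is kept and rotation nearly so, and what changes is vibration. The corrections of 192 counted steps of the class have a median of +1.6 kcal/mol; four fifths lie from +1.0 kcal/mol to +2.4 kcal/mol; the step told here lies inside that range. With only the electronic barrier of a further step in hand: add 1.6 kcal/mol, keep 0.8 kcal/mol as margin; at least four of five counted steps lay inside. For this step the sum is 7.4 kcal/mol, the computed barrier 7.3 kcal/mol: a gap of 0.1 kcal/mol, inside the margin.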